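Question: in the step `CC(C)(C)[C:4](=[CH2:6])[CH2:2][O:1][S@@:3](C)=O>>CC(C)(C)[C:4]([CH2:6][S@:3](C)(=O)=[O:1])=[CH2:2]`, which bonds are new on the product side, which are gone, and between which labelled atoms?

In `[CH2:6]=[C:4]([CH2:2][O:1][S@@:3](C)=O)C(C)(C)C`, C4 carries a tert-butyl group, the methylene end C6 through a double bond, and the methylene carbon C2, and C2 carries the oxygen O1. S3, joined to O1, carries a methyl group and an unlabelled oxygen through a double bond.

As drawn, from left to right, this step is a [2,3] rearrangement of an allyl sulfinate to an allyl sulfone.

The left-hand molecule is a methanesulfinate ester, with the allyl unit C2, C4, C6 joined through O1 to S3. The right-hand molecule, `[CH2:2]=[C:4]([CH2:6][S:3](C)(=O)=[O:1])C(C)(C)C`, is a methyl sulfone: its allyl unit is joined to S3 through C6, and S3 carries the methyl group and two oxygens, O1 and the unlabelled one, each through a double bond. S3 is bonded to three atoms on the left and to four on the right. C6-S3 is the new bond on the product side. C2-O1 is gone. C6-C4 drops to a single bond, and C4-C2 rises to a double bond, which makes C2 the methylene end of the product. O1-S3 rises to a double bond. The atoms O1, S3, C6, C4 and C2 form a ring of five atoms at the transition state.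

The geometries come from B3LYP-D3(BJ)/def2-SVP and stay the same at both levels; by reaction energy is meant the difference between the reactant and the product, each at its lowest located minimum; the energies are electronic, in the gas phase. This step's reaction energy is 2.7 kcal/mol at B3LYP-D3(BJ)/def2-SVP and -11.0 kcal/mol at B3LYP-D3(BJ)/def2-TZVP: a shift of -13.7 kcal/mol; the two levels give the reaction energy opposite signs. Within the class, over 97 counted steps, the shift has a median of -14.5 kcal/mol, eight of ten from -15.4 kcal/mol to -13.2 kcal/mol; among those counted, this step lies inside that span. For a further step in this class, the class's rule gives that step's reaction energy at B3LYP-D3(BJ)/def2-TZVP as the one at B3LYP-D3(BJ)/def2-SVP less 14.5 kcal/mol, usually to within 1.3 kcal/mol (how far that span reaches from its median); the margin tells how well the one level can stand in for the other in this class, not how accurate either is. For this step the rule yields 2.7 kcal/mol less 14.5 kcal/mol, that is -11.8 kcal/mol, where B3LYP-D3(BJ)/def2-TZVP gives -11.0 kcal/mol, 0.8 kcal/mol away, inside the margin.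

How often such an estimate holds was counted on some computed cases of the class; for further cases it may hold less often.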